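Two bonds have to break in `Clc1ccc([C:5]2=[CH:2][C@H:7]3[CH:3]=[CH:10][C@@H:4]2[CH2:11][CH2:9]3)cc1>>Clc1ccc(-[c:5]2[cH:2][cH:7][cH:3][cH:10][cH:4]2)cc1.[CH2:11]=[CH2:9]`: C7-C9 and C4-C11, and no bond between atoms not already joined has to form. As drawn, from left to right, this step is a retro-Diels-Alder loss of an alkene from a bicyclooctadiene to an arene.

The reactant, `Clc1ccc([C:5]2=[CH:2][C@H:7]3[CH:3]=[CH:10][C@@H:4]2[CH2:11][CH2:9]3)cc1`, is a bicyclic diene in which three two-carbon bridges join the bridgehead carbons C7 and C4, each of which carries one hydrogen. One bridge is the C2-C5 double bond, with C2 attached to C7 and C5 attached to C4. The second is the C10-C3 double bond, with C3 attached to C7 and C10 attached to C4. The third is the saturated C11-C9 unit, two methylene groups, with C9 on C7 and C11 on C4. C5 bears a para-chlorophenyl group and no hydrogen, while C2, C3 and C10 bear one hydrogen each. The chlorine atom stands para to the bond that links its ring to C5, and neither that bond nor any bond of the chlorophenyl ring is among those that change. The atoms C5, C2, C7, C3, C10 and C4 make up a six-membered ring in the reactant, and the two methylene carbons span it from C4 to C7.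

With C7-C9 and C4-C11 broken, C11-C9 rises to a double bond and that unit departs as ethene, `C=C`. C7-C2, C7-C3, C5-C4 and C4-C10, single as drawn, gain double-bond character, while C2-C5 and C10-C3 give up double-bond character. The six-membered ring is then the new benzene ring of `Clc1ccc(-[c:5]2[cH:2][cH:7][cH:3][cH:10][cH:4]2)cc1`, with the chlorophenyl group still on C5 and one hydrogen on each of its other five carbons.

Electronic energies in the gas phase, barriers from the reactant at its lowest located minimum; both levels on geometries from B3LYP-D3(BJ)/def2-SVP. From B3LYP-D3(BJ)/def2-SVP to B3LYP-D3(BJ)/def2-TZVP this step's barrier goes from 29.4 kcal/mol to 26.7 kcal/mol: by -2.7 kcal/mol. That move has a median of -2.5 kcal/mol in its class (78 steps computed alike) and runs from -2.8 kcal/mol to -2.1 kcal/mol in eight of ten: this step lies inside that span. A next step of this class computed alike: its barrier at B3LYP-D3(BJ)/def2-SVP plus the class's median, give or take 0.4 kcal/mol, is what to expect at B3LYP-D3(BJ)/def2-TZVP: it held in eight of ten or more of these steps. For this step the sum is 26.9 kcal/mol and the barrier at B3LYP-D3(BJ)/def2-TZVP 26.7 kcal/mol: 0.2 kcal/mol apart, within the allowance. On the same geometries the more reliable ωB97M-V/def2-TZVP gives this step a barrier of 35.5 kcal/mol.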